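Study notes on this step, starting at the reactant end, where everything stands as drawn: `O=C1CC[N+:2](=[CH2:4])[N-:5]1.COC[C:8](C)=[CH2:3]>>COC[C@@:8]1(C)[CH2:4][N:2]2CCC(=O)[N:5]2[CH2:3]1`.

As drawn, from left to right, this step is a 1,3-dipolar cycloaddition of an azomethine imine to an alkene.

The azomethine imine `[CH2:4]=[N+:2]1CCC(=O)[N-:5]1` is a five-membered ring with two neighbouring nitrogens, one carbonyl group and two ring methylene groups. N2 carries the formal positive charge and a double bond out to the exocyclic methylene carbon C4. N5 carries the formal negative charge and is bonded to the carbonyl carbon. The alkene `[CH2:3]=[C:8](C)COC` has C3 as its methylene end and C8 at the other end, which bears a methyl group and a methoxymethyl group.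

Now match the ends. Two bonds form: C4-C8 and N5-C3. In the same step C4-N2 drops to a single bond and C8-C3 drops to a single bond. The new ring runs C4, N2, N5, C3, C8 and back to C4. Both formal charges are gone in the drawn product `COC[C@@:8]1(C)[CH2:4][N:2]2CCC(=O)[N:5]2[CH2:3]1`, where C8 holds four carbon substituents. That product has two five-membered rings that share both nitrogens. The carbonyl group and the two ring methylene groups of the old ring stay as drawn.

Conventions for these notes: energies are given in electronic energy at B3LYP-D3(BJ)/def2-SVP in the gas phase and a barrier is counted from the complex of the two partners, unless something else is named. The bond orders are of Wiberg's kind, in the IAO basis and the charges are IAO charges.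

The atoms to watch are C4 and C8 on one side, N5 and C3 on the other. At 3% of the stretch of the path in which the bonds change, the electronic energy at B3LYP-D3(BJ)/def2-SVP in the gas phase is 8.0 kcal/mol above the complex of the two partners, with C4-C8 at 2.78 Å (bond order 0.05), N5-C3 at 2.61 Å (0.06).

How high is the climb to the transition state? The climb comes out as a barrier of 16.7 kcal/mol at B3LYP-D3(BJ)/def2-SVP in the gas phase, in electronic energy, above the complex of the two partners, next to a barrier of 19.7 kcal/mol at ωB97M-V/def2-TZVP//B3LYP-D3(BJ)/def2-SVP in the gas phase, in electronic energy, above the complex of the two partners.

Where does the transition state lie? The transition state lies at 48% of the stretch of the path in which the bonds change.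

What share of their change in bond order have the forming bonds reached at the transition state? At the transition state the two forming bonds stand, on average, at 37% of their change in bond order; under 40% counts as early and over 60% as late, so it is early; the per cent of the stretch measures something else, the place on the way.

The transition state is endo, with the methyl group on C8 as the reference group. The path runs in one stage.

What do C4-C8 and N5-C3 look like on the far side of the transition state? At 76% of the stretch of the path in which the bonds change, the electronic energy at B3LYP-D3(BJ)/def2-SVP in the gas phase is 3.6 kcal/mol above the complex of the two partners, with C4-C8 at 1.75 Å (bond order 0.82), N5-C3 at 1.93 Å (0.69).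

The path goes on beyond the point at 76% of that stretch: the energy there is still 34.6 kcal/mol above the minimum at the product end of the path. Over the whole step the calculation gives a reaction energy of -31.0 kcal/mol at B3LYP-D3(BJ)/def2-SVP in the gas phase, in electronic energy, between the minima at the two ends of the path.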